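Which bonds change in this rearrangement, and how much does its barrier depend on the kind of calculation?

Look at the groups around the reacting atoms in `Fc1c(F)c(F)c(C[S:4][O:8][CH2:7][C:6]#[CH:2])c(F)c1F>>Fc1c(F)c(F)c(C[S@@:4]([CH:2]=[C:6]=[CH2:7])=[O:8])c(F)c1F`: a pentafluorobenzyl group sits on sulfur S4, and a propargyl chain sits on oxygen O8. The step drawn here, read from left to right, is a [2,3]-sigmatropic rearrangement of a propargylic sulfenate to an allenyl sulfoxide.

In the reactant, S4 has two single bonds, one to O8 and one to the methylene carbon of the benzyl group. That methylene carbon stands outside the reacting atoms, and the ring beyond it carries its five fluorine atoms unchanged on both sides of the arrow. O8 is singly bonded to C7, a methylene carbon with two hydrogens. C7 is attached to C6, and C6 is joined by a triple bond to C2, the end of the chain, which bears one hydrogen.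

Now the changes. The C7-O8 bond breaks, and the new bond C2-S4 forms at the opposite end of the propargyl chain. At the transition state, the reacting atoms form a ring of five atoms: S4, O8, C7, C6 and C2. O8-S4 rises to a double bond, C6-C7 rises to a double bond, and the triple bond C2-C6 is drawn as a double bond in the product. What is new there is an allene, C2, C6 and C7, with C6 bearing two double bonds, C7 its two hydrogens, and C2 its hydrogen and the sulfur. S4 now bears the doubly bonded oxygen, the benzyl group and C2, and it is drawn with a defined configuration.

On geometries from B3LYP-D3(BJ)/def2-SVP throughout: electronic energies in the gas phase, with barriers from the reactant at its lowest located minimum. This step's barrier reads 21.0 kcal/mol at B3LYP-D3(BJ)/def2-SVP and 16.5 kcal/mol at B3LYP-D3(BJ)/def2-TZVP, a move by -4.5 kcal/mol. Its class, 65 steps computed alike, has a median of -5.2 kcal/mol for that change, with eight of ten from -6.0 kcal/mol to -4.3 kcal/mol: this step lies inside that span. The barrier at B3LYP-D3(BJ)/def2-SVP with the class's median added came within 0.9 kcal/mol of the barrier at B3LYP-D3(BJ)/def2-TZVP in eight of ten or more of these steps: allow for as much on a next step of the class. For this step too the sum came within the allowance: 15.8 kcal/mol, 0.7 kcal/mol from its barrier at B3LYP-D3(BJ)/def2-TZVP; without the median added the miss is 4.5 kcal/mol; this step is one of the 65 steps counted.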